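I look at the drawing first: `C([C@@H]1C[C:5]1=[CH2:3])[CH3:1]>>C1[C@@H]2C[C@:5]2([CH3:3])[CH2:1]1`. The reactant `[CH2:3]=[C:5]1C[C@H]1C[CH3:1]` is a three-membered ring. One ring carbon, C5, carries an exocyclic methylene group, C3. A neighbouring ring carbon carries an ethyl group. The methyl end of that ethyl group is C1, and H1 is one of its hydrogens. No heteroatom sits anywhere near the reacting atoms. Everything is carbon and hydrogen.

Now the product, `[CH3:3][C@@:5]12[CH2:1]C[C@@H]1C2`. C3 has become a methyl group on C5. C1 is bonded to C5. So I can list the changes. C1-H1 breaks. C3-H1 forms. C5-C1 forms, and it closes a four-membered ring fused to the three-membered one. C3-C5 drops to a single bond. The reacting atoms themselves, C1, H1, C3 and C5, make a ring of four at the transition state. I commit to that: a methyl carbon-hydrogen bond adds across the double bond within one molecule.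

What would one guess from the structures alone? The forecaster reasoned that the hydrogen comes from a plain methyl group with no unsaturation beside it, so the bond to be broken should be strong. It thought that the ethyl chain would have to bend tightly to reach C5. It expected some help from the exocyclic double bond, which it thought eager to turn tetrahedral at C5. The forecaster concluded that the barrier should stand above that of ordinary reactions of this type. For the hydrogen, it expected a position near the middle between C1 and C3. It reasoned that the donor bond would need to be stretched before C3 had rehybridised, so C1-H1 should be the further advanced of the two.

Now the saddle point. How long are the three bonds there? The calculation gives lengths of 1.64 Å for C1-H1 and 1.48 Å for C3-H1 and 2.03 Å for C5-C1 at the transition state. For reference I take C1-H1 measuring 1.09 Å in the reactant as the data set optimised it, and C3-H1 measuring 1.09 Å in the product as the data set optimised it. On the breaking bond: the blind forecast of 1.38 Å for C1-H1 at the transition state is 0.26 Å shorter than the calculated value. On the forming bond to hydrogen: the forecast of 1.41 Å for C3-H1 is 0.07 Å shorter than the calculated value and counts as a hit.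

Lengths alone do not tell me how much bonding is left. I need bond orders, and a word on what they are: the charges are IAO charges and the bond orders are of Wiberg's kind, in the IAO basis, at B3LYP-D3(BJ)/def2-SVP on the data set's geometries. The calculation gives C1-H1 with a bond order of 0.14 at the transition state and C3-H1 with a bond order of 0.25. On how much each has changed: C1-H1 has made 86% of its change in bond order, and C3-H1 has made 26% of its change in bond order. On these two bonds: the blind forecast that C1-H1 would be further along than C3-H1 at the transition state holds: at the transition state, C1-H1 is further along than C3-H1.

Next the carbon-carbon bond. The calculation finds C5-C1 with a bond order of 0.35 at the transition state, and C5-C1 has made 35% of its change in bond order. Against the breaking bond: at the transition state, C1-H1 is further along than C5-C1. And the former double bond? The calculation shows C3-C5 with a bond order of 1.15 at the transition state.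

H1 has little bonding to either carbon, so I ask what charge it carries. The calculation puts 0.13 e on H1 in the reactant as the data set optimised it, and 0.32 e on H1 at the transition state. Its receiving carbon holds -0.32 e on C3 in the reactant as the data set optimised it, and -0.52 e on C3 at the transition state.

Where does the saddle point stand overall? On average the three forming and breaking bonds stand at 49% of their change in bond order, and the saddle point is central.

Only now the energies. One convention before any value: energies are given in electronic energy at ωB97X-D3/def2-TZVP in the gas phase, unless something else is named, and a barrier is counted from the reactant as the data set optimised it. Bond orders, charges and any energy named at B3LYP-D3(BJ)/def2-SVP are ours, on the geometries of the data set of Grambow, Pattanaik and Green; the energies at ωB97X-D3/def2-TZVP are that set's own; it checked that the motion of the imaginary mode fits the bonds that change, and it reports no path followed down from the saddle point. The data set lists this step in the opposite direction: the side told here as the reactant is the one that it lists as the product, and the barrier told here is counted from the data set's own energies of the saddle point and of that side.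

How high is the climb? The calculation gives a barrier in electronic energy at ωB97X-D3/def2-TZVP in the gas phase (above the reactant as the data set optimised it) that comes to 100.2 kcal/mol. On the barrier: the blind forecast of 58.0 kcal/mol for the barrier in electronic energy at ωB97X-D3/def2-TZVP in the gas phase (above the reactant as the data set optimised it) lies 42.2 kcal/mol under the calculated value.

How do the two sides compare? The calculation gives a reaction energy in electronic energy at ωB97X-D3/def2-TZVP in the gas phase (between the two sides as the data set optimised them) that comes to -8.2 kcal/mol. For the way back the calculation gives a 108.4 kcal/mol reverse barrier in electronic energy at ωB97X-D3/def2-TZVP in the gas phase (above the product as the data set optimised it).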